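Which bonds have to be made and broken in `COC(OC)[c:7]1[n:6][n:9][n:3](-c2ccccc2)[n:2]1>>COC(OC)[C:7]#[N+:2][N-:3]c1ccccc1.[N:6]#[N:9]`?

The step drawn here, read from left to right, is a loss of dinitrogen from a 2-substituted tetrazole to a nitrile imine.

C7-N6 and N3-N9 break, and the drawing shows no new bond between atoms that were apart. Both of these bonds belong to the five-membered ring of `COC(OC)[c:7]1[n:6][n:9][n:3](-c2ccccc2)[n:2]1`, whose members in order are C7, N6, N9, N3 and N2. The ring opens at two places and divides into a fragment of two atoms and a chain of three.

What becomes of the two-atom fragment? N6 and N9 are neighbours in the ring, and each keeps the other as its one partner. The molecule `N#N` is drawn with a triple bond between them.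

What becomes of the three-atom chain? In `COC([C:7]#[N+:2][N-:3]c1ccccc1)OC` it runs open from C7 through N2 to N3. C7-N2 is drawn there as a triple bond, and a single bond joins N2 to N3. N2 carries a formal positive charge and N3 a formal negative charge.

What sits at the reacting atoms? C7 bears a dimethoxymethyl group, a carbon with one hydrogen and two methoxy groups. N3 bears a phenyl group. N2, N6 and N9 carry no substituent.

A solvent model enters by single points alone, on the geometries optimised in the gas phase; the level is B3LYP-D3(BJ)/def2-SVP throughout, and the kind of energy is electronic; every barrier is taken from the reactant at its lowest located minimum. From a conductor-like polarizable continuum model of acetonitrile to the SMD (solvation model based on density) continuum model of acetonitrile this step's barrier goes from 41.3 kcal/mol to 41.9 kcal/mol: a change of +0.6 kcal/mol. In the class as counted, 274 steps, the median shift of the barrier is +1.1 kcal/mol; eight of ten lie between +0.7 kcal/mol and +1.3 kcal/mol; this step belongs to those counted and lies below that span. For a further step that belongs to this class, add 1.1 kcal/mol to the value in the conductor-like model of acetonitrile, and the result estimates that step's barrier in the SMD model of acetonitrile, plus or minus 0.4 kcal/mol, the farthest that the span runs from its median; such a margin leaves each model's own error aside. Taking this step as the case, 41.3 kcal/mol plus 1.1 kcal/mol is 42.4 kcal/mol; computed in the SMD model of acetonitrile, the barrier is 41.9 kcal/mol; the gap, 0.5 kcal/mol, lies outside the margin; had nothing been added, 0.6 kcal/mol would lie between the two.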